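The ring to hold in mind is the one the reacting atoms make at the saddle point of `C[Si](C)(C)[N:9]=[N+:4]=[N-:2].O=C[CH:6]=[CH2:3]>>C[Si](C)(C)[N:9]1[N:4]=[N:2][C@H:6](C=O)[CH2:3]1`: five atoms, N9, N4, N2, C6 and C3, with the formyl carbonyl s-cis to the reacting C3-C6 double bond at the saddle point. The step drawn here, read from left to right, is a 1,3-dipolar cycloaddition of an azide to an alkene.

Note to self, the partners. `C[Si](C)(C)[N:9]=[N+:4]=[N-:2]` is trimethylsilyl azide: a chain of three nitrogens, N9, N4 and N2, with silicon on N9 and three methyl groups on that silicon. N4, in the middle, carries the formal plus charge. N2, at the end of the chain, carries the formal minus charge and has no substituent. `[CH2:3]=[CH:6]C=O` is acrolein, the alkene partner. C3 is a plain methylene end with two hydrogens. C6 has one hydrogen and the formyl group, so the carbonyl stands directly beside the alkene, attached at C6 and outside the bonds that change.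

Now the account, atom by atom. N9-C3 forms: the nitrogen bearing silicon goes onto the methylene end. N2-C6 forms: the terminal nitrogen goes onto the carbon bearing the formyl group. Those are the two new bonds. N9-N4 drops to a single bond, and C3-C6 drops to a single bond. N4-N2 is drawn double on both sides of the arrow, so the drawing alone shows it unchanged. Every atom of both partners ends up in the one product.

That product is `C[Si](C)(C)[N:9]1[CH2:3][C@@H:6](C=O)[N:2]=[N:4]1`, a five-membered ring with three adjacent nitrogens, a triazoline. Going round it: N9, N4, N2, C6, C3, and back to N9. N9 keeps the trimethylsilyl group and now has three single bonds, to silicon, N4 and C3. C3 is a ring methylene between N9 and C6. C6 is a stereocentre as drawn, bearing hydrogen and the formyl group, and is bonded to N2 and C3. The formal charges of the azide are gone from the drawing, and the carbonyl is drawn as it was.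

How far have N9-C3 and N2-C6 come at the saddle point?

A bond's progress is the share made of its change in Wiberg bond order from end to end of the path; the energies, electronic, in the gas phase, at B3LYP-D3(BJ)/def2-SVP, count from the complex of the two partners. This step's barrier is 19.5 kcal/mol and its reaction energy -10.3 kcal/mol. The saddle point has N9-C3 at 1.95 Å (bond order 0.48) and N2-C6 at 2.27 Å (bond order 0.30). The 434 steps of its class, computed alike, have a median of 35% for how far the two forming bonds have come at the saddle point, and eight of ten lie between 26% and 39%; here it is 40% on the mean: this step lies at the upper edge of that span, within a point of its end. Halved at the median of their reaction energies, -21.0 kcal/mol, these steps show a median of 34% at the saddle points of the more downhill half and of 37% in the other half: in this class the bonds have come less far at the saddle points of the more downhill steps; this step is of the less downhill half. Its class beside two others computed alike, in the order of their median reaction energies; each gives that median and the median of how far the bonds have come at the saddle points: 196 steps of the kind a retro-Diels-Alder loss of dinitrogen from the bicyclic adduct of an azine and an alkene: -35.2 kcal/mol, 39%; this step's own class, 434 steps: -21.0 kcal/mol, 35%; 382 steps of the kind an azide-tetrazole ring closure: +0.9 kcal/mol, 36%. On a next step of this step's class allow for 9 points to either side of the class's median: eight of ten or more of its steps lie within that; less far the more downhill that next step is. At the more reliable ωB97M-V/def2-TZVP the median reaction energy for the azide-tetrazole ring closure would be about -5 kcal/mol in place of +0.9 kcal/mol, so over half of the steps counted for it are downhill, not uphill.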